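`O=c1o[cH:1][cH:8][cH:5][cH:9]1.CC(=O)N(C)[C:6](C)=[CH2:4]`

Which of the bonds C9-C6, C1-C4, C5-C8, C9-C5, C8-C1 and C6-C4 are made, and which change their order, in `O=c1o[cH:1][cH:8][cH:5][cH:9]1.CC(=O)N(C)[C:6](C)=[CH2:4]>>CC(=O)N(C)[C@:6]1(C)[C@@H:9]2C(=O)O[C@@H:1]([CH:8]=[CH:5]2)[CH2:4]1`?

As drawn, from left to right, this step is a Diels-Alder reaction of a 2-pyrone with an alkene.

The pyrone `O=c1[cH:9][cH:5][cH:8][cH:1]o1` is a six-membered ring of five carbons and one oxygen. The ring oxygen is bonded to the carbonyl carbon and to C1. From C1 the ring runs through C8 and C5 to C9, and C9 is bonded to the carbonyl carbon, so the ester group is part of the ring. C1, C8, C5 and C9 each bear one hydrogen. Drawn with localised bonds, the ring has its two carbon-carbon double bonds at C8-C1 and C9-C5, with a single bond at C5-C8.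

The alkene `[CH2:4]=[C:6](C)N(C)C(C)=O` has its double bond at C6-C4. C4 is a methylene end with two hydrogens. C6 bears a methyl group and a nitrogen, and that nitrogen carries a methyl group of its own and an acetyl group.

Two bonds form, and none breaks: C9 joins C6 in the new bond C9-C6, and C1 joins C4 in the new bond C1-C4. C6-C4 drops to a single bond. C9-C5 drops to a single bond, C8-C1 drops to a single bond, and C5-C8 rises to a double bond.

New in the product `CC(=O)N(C)[C@@:6]1(C)[CH2:4][C@@H:1]2[CH:8]=[CH:5][C@H:9]1C(=O)O2` is a six-membered carbon ring made of C9, C5, C8, C1, C4 and C6. The ester group stays intact and now spans C9 and C1, which are the bridgeheads of a bicyclic skeleton. C6 bears no hydrogen and has four single bonds, and C4 is a methylene group between C6 and C1.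

B3LYP-D3(BJ)/def2-SVP, gas phase, for energies, geometries and harmonic frequencies alike; in this class two molecules meet at the saddle point, and both barriers count from the separated molecules.

The energy that vibrations keep at absolute zero, the zero-point energy, differs between starting point and saddle point: that difference is added.

In electronic energy 11.3 kcal/mol, with zero-point energy 13.3 kcal/mol: this reaction's correction comes to +2.0 kcal/mol.

Over 34 counted reactions of the class: a median of +1.5 kcal/mol, +1.3 kcal/mol to +1.7 kcal/mol for four in five.

Adding 1.5 kcal/mol to the electronic barrier of each of these reactions gave the one with zero-point energy to within 0.2 kcal/mol in at least four cases in five: the margin to keep.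

Here: 11.3 kcal/mol plus 1.5 kcal/mol makes 12.8 kcal/mol, against 13.3 kcal/mol computed: 0.5 kcal/mol apart, outside the margin. With the geometries unchanged, a better level, ωB97M-V/def2-TZVP, gives this step an electronic barrier of 18.8 kcal/mol.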